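Let us begin with what the forecaster could see, and what it could not. It saw the drawn structures, the list of bonds that change, and the method to be used. It saw no energy and no distance from the calculation. You are in the same position for a moment, so look at the reaction: `[H]/N=[C:6]1/CC[C:1](=O)[CH:4]=[CH:3]1>>[H]/N=[C:6]1/CC[C:1]1=O.[CH:4]#[CH:3]`.

What can you read off the drawing? The reactant `[H]/N=[C:6]1/CC[C:1](=O)[CH:4]=[CH:3]1` is a six-membered ring. C1 carries the carbonyl oxygen and C6 carries the imine nitrogen. On one side two methylene groups join these two carbons, and on the other side the pair C4 and C3 does. C1-C4 breaks and C6-C3 breaks. C1-C6 forms, so a four-membered ring is left, `[H]/N=[C:6]1/CC[C:1]1=O`, beside the two-carbon fragment `[CH:4]#[CH:3]`. The reacting atoms C1, C4, C3 and C6 make a ring of four atoms at the saddle point.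

How did the forecaster reason from there? The forecaster reasoned that no allowed closed-shell mechanism of this size exists, so it expected both breaking bonds to be strongly stretched. The forecaster argued that the small ring of the product would hold two adjacent trigonal carbons at badly compressed angles. It reasoned that the conjugation of the alkene with the carbonyl and imine groups would be given up. The forecaster concluded that the reaction should cost a great deal of energy, and that the transition state should therefore be late. The forecaster thought the neighbouring pi systems could steady C1 and C6 somewhat, and it expected this to keep the barrier in check. The forecaster held that the imine nitrogen could take up the electron left at C6, so it guessed C6-C3 would be stretched a little beyond C1-C4.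

Now to the saddle point itself. Its geometry has C1-C6 at 1.77 Å and C1-C4 at 1.72 Å and C6-C3 at 2.21 Å at the transition state. Which of the two breaking bonds is the tighter one? In the calculation, C1-C4 at the transition state, 1.72 Å, is shorter than C6-C3, 2.21 Å. A word on the bookkeeping: the bond orders are of Wiberg's kind, in the IAO basis and the charges are IAO charges, at B3LYP-D3(BJ)/def2-SVP on the data set's geometries. On how far each breaking bond has come: C1-C4 stands at 41% of its change in bond order at the transition state, and C6-C3 stands at 79% of its change in bond order. For the new bond, C1-C6 stands at 64% of its change in bond order. The calculation also gives a C4-C3 bond order of 2.22.

How high does all this lie? For the energies, the level is B3LYP-D3/TZVP in the gas phase and the energies are given in electronic energy, unless something else is named; a barrier is counted from the reactant as the data set optimised it on its own. The energies are the RGD1 data set's own, at B3LYP-D3/TZVP; the set assigned the saddle point to this reaction with a trained classifier and reports no path followed from it at a DFT level; bond orders and charges are ours, at B3LYP-D3(BJ)/def2-SVP on the data set's geometries. The calculation gives a 120.6 kcal/mol barrier in electronic energy at B3LYP-D3/TZVP in the gas phase (above the reactant as the data set optimised it on its own). Between the two sides it gives a reaction energy of 71.3 kcal/mol in electronic energy at B3LYP-D3/TZVP in the gas phase (between the molecules of the two sides, each as the data set optimised it on its own). For the way back it gives a reverse barrier of 49.3 kcal/mol in electronic energy at B3LYP-D3/TZVP in the gas phase (above the separate products, each as the data set optimised it on its own).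

Now take the guesses one at a time. On the height: the blind forecast of 88.0 kcal/mol for the barrier in electronic energy at B3LYP-D3/TZVP in the gas phase (above the reactant as the data set optimised it on its own) came out 32.6 kcal/mol too low. On the position of the saddle point: the blind forecast that the transition state would be late holds: the transition state is late. On the bond at the carbonyl carbon: the blind forecast of 2.20 Å for C1-C4 at the transition state came out 0.48 Å too long. On the bond at the imine carbon: the forecast of 2.30 Å for C6-C3 came out 0.09 Å too long, which counts as a hit.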